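`C/[N:2]=[CH:6]\[C:5](=[O:3])[NH:4]C`

Both nitrogens in this molecule carry a methyl group, N2 at the imine end and N4 at the amide end, and the carbonyl carbon C5 stands next to N4 and next to the imine carbon C6: `C/[N:2]=[CH:6]\[C:5](=[O:3])[NH:4]C>>C[N:2]([CH:6]=[C:5]=[O:3])[NH:4]C`.

In this step a nitrogen-nitrogen bond forms, a carbon-nitrogen bond breaks, a carbon-carbon single bond becomes a double bond and a carbon-nitrogen double bond becomes a single bond; the steps of its class, steps that start from one molecule, taken from a public data set and computed anew, all share this pattern of bonds between the same elements. In the steps of one class the same bonds change and the same ones share an atom; the members have at most 9 non-hydrogen atoms.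

The reactant is an open chain with a two-carbon backbone and a nitrogen at each end. C6 bears one hydrogen, is double-bonded to N2 and is single-bonded to C5. C5 is the carbonyl carbon of a secondary amide: it bears the oxygen O3 and is joined to N4. N4 bears one hydrogen and its methyl group. N2 has two neighbours as drawn, its methyl group and C6.

In this step N4 moves from carbon to nitrogen. The N4-C5 bond breaks, and N4 is bound to N2 through a new N4-N2 bond. The C6-N2 bond drops to a single bond, and the C5-C6 bond rises to a double bond. At the saddle point the four atoms N2, C6, C5 and N4 form a ring, and O3 lies outside it.

The product is a ketene joined to a hydrazine. C5 now bears only O3 and C6, with a double bond to each. C6 bears its hydrogen and N2, and N2 has three single bonds, to its methyl group, C6 and N4.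

The two barriers are taken from the minimum at the reactant end of the path; one level serves throughout, B3LYP-D3(BJ)/def2-SVP, for geometries and harmonic frequencies too; free energies are for an ideal gas at 1 atm, 298.15 K; in this class one molecule passes through the saddle point. To the electronic barrier are added the changes in zero-point energy and thermal enthalpy and the entropy term, which is minus the temperature times the change in entropy. -0.1 kcal/mol: that is the correction of this step, whose barrier is 80.4 kcal/mol in electronic energy and 80.3 kcal/mol in free energy. In the 56 steps counted for this class the median correction is -1.5 kcal/mol, four in five from -2.5 kcal/mol to -0.6 kcal/mol; this step's correction lies over that range. For a further step of the class: its electronic barrier less 1.5 kcal/mol, margin 1.0 kcal/mol: enough in at least four of five counted steps. Here: 78.9 kcal/mol with the median correction, 80.3 kcal/mol by the calculation: 1.4 kcal/mol apart, outside the margin.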